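Study note on one step, several levels. Bonds to make and break in `C[C:9]([CH:6]=[CH2:5])=[CH2:7].CCOC(=O)[C:4]#[C:8]C(F)(F)F>>CCOC(=O)[C:4]1=[C:8](C(F)(F)F)[CH2:7][C:9](C)=[CH:6][CH2:5]1`: two bonds form, C5-C4 and C7-C8, and no bond is drawn as breaking outright. The rest of the drawing rearranges around them. C5-C6 drops to a single bond, C9-C7 drops to a single bond, C6-C9 rises to a double bond, and C4-C8 drops to a double bond. Reading the labels: C4 carries the ester group, C8 the trifluoromethyl group, C9 the methyl group. C5 and C7 are the methylene ends of the chain of four carbons C5, C6, C9, C7. So C5 gets tied to the carbon with the ester group, and C7 to the carbon with the trifluoromethyl group. The drawn product has a six-membered ring of C4, C8, C7, C9, C6 and C5.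

The step drawn here, read from left to right, is a Diels-Alder reaction with an alkyne as the dienophile. Turning an acyl group about its bond to the alkyne carbon can give more than one saddle point, and only one of them is given here, so its barrier is not shown to be the lowest; in a check of twelve reactions of ester and ketone alkynes (b3lyp-d3bj with def2-svp, three starts each, one group turned) two or three were found, the next about as high as the lowest on ten.

Where the geometry comes from: the saddle point, at which the reacting atoms form a ring of six atoms, and the minima on both sides were optimised at B3LYP-D3(BJ)/def2-SVP. Every other level here is a single point on those geometries. Open questions for this one saddle point: how high is the barrier at the geometry's own level? What do the two single points give? How far does each of them stand from the geometry's own level?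

Unless something else is named, barriers are counted from the separated molecules and given in electronic energy, in the gas phase, at B3LYP-D3(BJ)/def2-SVP. The starting number is a barrier that comes to 6.7 kcal/mol in electronic energy above the separated molecules at B3LYP-D3(BJ)/def2-SVP in the gas phase. I take the single points one basis set after the other. The first single point yields a barrier that comes to 12.6 kcal/mol in electronic energy above the separated molecules at ωB97X-D/6-311+G(d,p)//B3LYP-D3(BJ)/def2-SVP in the gas phase. The second single point yields a barrier that comes to 14.6 kcal/mol in electronic energy above the separated molecules at ωB97X-D/def2-TZVP//B3LYP-D3(BJ)/def2-SVP in the gas phase.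

Now the whole step, from one side of the arrow to the other. The geometry's own level has a reaction energy of -75.8 kcal/mol in electronic energy between the separate, relaxed molecules of the two sides at B3LYP-D3(BJ)/def2-SVP in the gas phase. The first single point has a reaction energy of -74.7 kcal/mol in electronic energy between the separate, relaxed molecules of the two sides at ωB97X-D/6-311+G(d,p)//B3LYP-D3(BJ)/def2-SVP in the gas phase. The second single point has a reaction energy of -72.3 kcal/mol in electronic energy between the separate, relaxed molecules of the two sides at ωB97X-D/def2-TZVP//B3LYP-D3(BJ)/def2-SVP in the gas phase.

Back to the barrier, for the distance of each single point from the geometry's own level, in the order used above. With B3LYP-D3(BJ)/def2-SVP as the reference, ωB97X-D/6-311+G(d,p)//B3LYP-D3(BJ)/def2-SVP gives a barrier, counted from the separated molecules, that is 5.9 kcal/mol higher, in electronic energy in the gas phase. And for the second single point, with B3LYP-D3(BJ)/def2-SVP as the reference, ωB97X-D/def2-TZVP//B3LYP-D3(BJ)/def2-SVP gives a barrier, counted from the separated molecules, that is 7.9 kcal/mol higher, in electronic energy in the gas phase.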